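Notes to self on one cycloaddition, `C/[CH:7]=[CH:6]/[CH:3]=[CH:8]/C#N.N#C/[CH:9]=[CH:5]/Cl>>C[C@H:7]1[CH:6]=[CH:3][C@@H:8](C#N)[C@H:5](Cl)[C@H:9]1C#N`. Start with what sits where. In the diene `C/[CH:7]=[CH:6]/[CH:3]=[CH:8]/C#N` the four reacting carbons run C7, C6, C3, C8, with a methyl group on C7 and a cyano group on C8. In the dienophile `N#C/[CH:9]=[CH:5]/Cl` C9 bears a cyano group and C5 bears the chlorine. C7-C9 forms and C8-C5 forms. C6-C3 rises to a double bond, while C7-C6, C3-C8 and C9-C5 each drop to a single bond. The product is a cyclohexene, and the reacting atoms form a ring of six atoms at the endo transition state.

What would one expect with no numbers at hand? The forecaster reasoned that the cyano group on the dienophile pulls density out of its double bond, and it thought that the chlorine changes little either way. The forecaster argued that the methyl group pushes density toward the other end of the diene, but it reasoned that the cyano group on C8 works against this. It therefore expected an only moderately matched pair, and it expected the substituents on all four bond-forming carbons to add to the cost. For the reaction energy, the forecaster reasoned that trading two pi bonds for two sigma bonds should release a lot of energy. It expected part of that to be given back through the lost conjugation of both cyano groups.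

Convention for everything below: the level is ωB97M-V/def2-TZVP//B3LYP-D3(BJ)/def2-SVP in the gas phase and the energies are given in electronic energy, unless something else is named; a barrier is counted from the separated molecules. For this saddle point the calculation gives a barrier in electronic energy above the separated molecules at ωB97M-V/def2-TZVP//B3LYP-D3(BJ)/def2-SVP in the gas phase that comes to 21.1 kcal/mol. On the height of the climb, the blind forecast of 24.0 kcal/mol for the barrier in electronic energy above the separated molecules at ωB97M-V/def2-TZVP//B3LYP-D3(BJ)/def2-SVP in the gas phase came out 2.9 kcal/mol too high. The two sides of the equation are linked by a reaction energy in electronic energy between the separate, relaxed molecules of the two sides at ωB97M-V/def2-TZVP//B3LYP-D3(BJ)/def2-SVP in the gas phase that comes to -39.2 kcal/mol. The blind forecast of -36.0 kcal/mol for the reaction energy in electronic energy between the separate, relaxed molecules of the two sides at ωB97M-V/def2-TZVP//B3LYP-D3(BJ)/def2-SVP in the gas phase came out 3.2 kcal/mol too high.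

Next, the starting point of the count. With the other zero the same saddle point has a barrier in electronic energy above the complex of the two partners at ωB97M-V/def2-TZVP//B3LYP-D3(BJ)/def2-SVP in the gas phase that comes to 22.8 kcal/mol. On the distance between the two zeros, counted from the complex of the two partners the barrier in electronic energy at B3LYP-D3(BJ)/def2-SVP in the gas phase is 3.4 kcal/mol higher than counted from the separated molecules. One caution: in a basis of this size each partner borrows the other's basis functions once the two are close, which lowers the complex and the transition state by a few kcal/mol against the separated molecules (basis-set superposition).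

Now the level of theory, same geometries throughout: on the geometries optimised at B3LYP-D3(BJ)/def2-SVP, the saddle point's and those of the minima on both sides, the barrier in electronic energy above the separated molecules in the gas phase comes to 15.3 kcal/mol at B3LYP-D3(BJ)/def2-SVP, 17.8 kcal/mol at M06-2X/6-31G(d), 13.5 kcal/mol at PBE0-D3(BJ)/def2-SVP, 20.9 kcal/mol at ωB97X-D/6-311+G(d,p) and 21.1 kcal/mol at ωB97M-V/def2-TZVP. The shifts come one at a time. To begin, in electronic energy in the gas phase, the change from B3LYP-D3(BJ)/def2-SVP to M06-2X/6-31G(d)//B3LYP-D3(BJ)/def2-SVP raises the barrier, counted from the separated molecules, by 2.5 kcal/mol. Then, in electronic energy in the gas phase, the change from B3LYP-D3(BJ)/def2-SVP to PBE0-D3(BJ)/def2-SVP//B3LYP-D3(BJ)/def2-SVP lowers the barrier, counted from the separated molecules, by 1.8 kcal/mol. Finally, in electronic energy in the gas phase, the change from B3LYP-D3(BJ)/def2-SVP to ωB97X-D/6-311+G(d,p)//B3LYP-D3(BJ)/def2-SVP raises the barrier, counted from the separated molecules, by 5.6 kcal/mol.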